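The forecaster saw `C=[CH:9][CH2:2][C@@H:5](N)[OH:8]>>N[CH:5]=[CH2:2].C=[CH:9][OH:8]` and thought of a four-centre fragmentation in one motion.

Reading the drawing for myself: C5 carries the amino group and O8 as a hydroxyl, and it is joined to C2. C2 is joined to C9, and C9 has a double bond to the terminal carbon. C9-O8 forms, C2-C9 breaks and C5-O8 breaks, while C5-C2 rises to a double bond. Two molecules leave the step: `[CH2:2]=[CH:5]N` with the amino group on C5, and `C=[CH:9][OH:8]` with O8 on C9. The reacting atoms O8, C5, C2 and C9 make a ring of four atoms.

The forecaster judged a symmetric four-electron cyclic event to be electronically disfavoured. It reasoned that the transition state would need strong polarisation to be reachable at all. The amino group on C5 should act as a strong donor as C5-O8 stretches. The forecaster pictured positive charge at C5 spreading onto nitrogen. It expected the departing hydroxyl to look almost like a hydroxide. Negative character at C9 should spread over the terminal carbon of the vinyl unit. The forecaster expected oxygen to recombine at C9 in the same event, giving something like a tight ion pair. It reasoned that strong breaking bonds and a four-membered ring would push the barrier up. The forecaster expected both carbon-oxygen distances at the saddle point to be long and roughly equal. It concluded that the transition state should stand about midway between reactant and products.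

Now the calculation, bond by bond. The saddle point carries a single imaginary frequency of 598i cm-1. Take C5-O8 next: it begins with C5-O8 at 1.43 Å at the reactant end of the path, and the optimised saddle point has C5-O8 at 2.11 Å at the transition state. The forecast of 2.05 Å for C5-O8 came out 0.06 Å too short, which counts as a hit. Now to the new bond. The path ends with C9-O8 at 1.34 Å at the product end of the path, and the saddle point has C9-O8 at 1.68 Å at the transition state. The forecast of 2.10 Å for C9-O8 came out 0.42 Å too long. The other bond in play runs from C2-C9 at 1.51 Å at the reactant end of the path to C2-C9 at 1.59 Å at the transition state.

The energies come next. For everything that follows, barriers are counted from the minimum at the reactant end of the path; unless something else is named they are given in electronic energy, in the gas phase, at ωB97M-V/def2-TZVP//B3LYP-D3(BJ)/def2-SVP. From end to end the step comes to a 15.1 kcal/mol reaction energy in electronic energy between the minima at the two ends of the path at ωB97M-V/def2-TZVP//B3LYP-D3(BJ)/def2-SVP in the gas phase. Now the climb to the saddle point. On the geometries optimised at B3LYP-D3(BJ)/def2-SVP, the saddle point's and those of the minima on both sides, the barrier in electronic energy above the minimum at the reactant end of the path in the gas phase comes to 72.9 kcal/mol at B3LYP-D3(BJ)/def2-SVP, 80.1 kcal/mol at M06-2X/def2-TZVP and 77.8 kcal/mol at ωB97M-V/def2-TZVP. The blind forecast of 49.0 kcal/mol for the barrier in electronic energy above the minimum at the reactant end of the path at ωB97M-V/def2-TZVP//B3LYP-D3(BJ)/def2-SVP in the gas phase came out 28.8 kcal/mol too low.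

Last question: how far each bond has travelled at the saddle point. For the numbers on that, bond orders are Wiberg bond orders in the IAO basis and charges are IAO charges, at B3LYP-D3(BJ)/def2-SVP. The saddle point shows a C9-O8 bond order of 0.57 at the transition state, a C2-C9 bond order of 0.88 and a C5-O8 bond order of 0.29. Alongside these stands a C5-C2 bond order of 1.08. The imaginary mode is worth a look too. Of the stretching of the three forming and breaking bonds in the imaginary mode, C9-O8 makes up 67%. Of the stretching of the three forming and breaking bonds in the imaginary mode, C5-O8 makes up 28%. Then the order of events. The path runs in one stage. Along it, along the path C5-O8 changes before C2-C9, and along the path C2-C9 lags behind C9-O8. In terms of progress, C9-O8 has made 51% of its change in bond order at the transition state, and C2-C9 has made 14% of its change in bond order. C5-O8 has made 70% of its change in bond order, and on average the three forming and breaking bonds stand at 45% of their change in bond order. The blind forecast that the transition state would be central holds: this is a central transition state.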